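`CS/[CH:9]=[CH:7]/[C:2](C)=[CH2:3].N#C[C:8]#[CH:6]`

Student: How high is the barrier when these two molecules close a ring, and what does the transition state look like?

Tutor: Let us begin where a forecaster began who saw only the drawn structures. The forecaster thought at once of a cycloaddition in which a four-carbon chain adds across a triple bond. It reasoned that the methylthio and methyl groups push electrons into the chain, and that the cyano group pulls them out of the triple bond. Such a pairing should make the climb easier than for the bare parent pair. The forecaster argued that the orientation given here is the less well matched one, so the barrier should lie somewhat above that of the best-matched orientation. On the lengths, the forecaster reasoned that two effects pull in opposite directions, so the difference between the two new bonds should be small. It expected C3-C8 to be the shorter bond, since it thought C3 the least hindered and most nucleophilic end of the chain. It expected C9-C6 to be the longer one. The forecaster judged that the chain would still be mostly intact with both new bonds beyond single-bond length, so the transition state should be central.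

Now the molecules themselves. In the labelled drawing, partner A is `[CH2:3]=[C:2](C)/[CH:7]=[CH:9]/SC`, which bears C2, C3, C7 and C9, and partner B is `[CH:6]#[C:8]C#N`, which bears C6 and C8. The methylthio group stands on C9, the methyl group on C2 and the cyano group on C8. C3-C8 forms and C9-C6 forms, so a six-membered ring closes. In the drawn product C2-C7 rises to a double bond, C2-C3 and C7-C9 drop to single bonds, and C6-C8 drops from a triple to a double bond. The reaction as a whole is `CS/[CH:9]=[CH:7]/[C:2](C)=[CH2:3].N#C[C:8]#[CH:6]>>CS[C@H:9]1[CH:7]=[C:2](C)[CH2:3][C:8](C#N)=[CH:6]1`.

Geometry comes before energy. The optimised saddle point has a C3-C8 distance of 2.31 Å at the transition state. The forecast of 2.20 Å for C3-C8 came out 0.11 Å too short, which counts as a hit. The other new bond appears there with a C9-C6 distance of 2.20 Å. On this second contact, the forecast of 2.33 Å for C9-C6 came out 0.13 Å too long, which counts as a hit. The guess that C3-C8 would be the shorter of the two new bonds does not hold, however: C9-C6 is the shorter. As for the course of the path, the path has a single stage, and along the path C9-C6 and C3-C8 change together.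

Next you may ask which way the electrons move. A word on terms is needed: by bond order is meant the Wiberg bond order in the IAO basis, by charge the IAO charge, at B3LYP-D3(BJ)/def2-SVP. In the computed saddle point partner A has given up 0.17 e of charge at the transition state. The orbital energies point the same way, because the gap from the HOMO of partner A to the LUMO of partner B at B3LYP-D3(BJ)/def2-SVP, 3.8 eV, is smaller than the gap from the HOMO of partner B to the LUMO of partner A at B3LYP-D3(BJ)/def2-SVP, 8.0 eV.

How high is the climb? The convention is this: unless something else is named, an energy here is an electronic energy at ωB97M-V/def2-TZVP on geometries from B3LYP-D3(BJ)/def2-SVP in the gas phase, and a barrier is counted from the separated molecules. Bending the molecules has its price: the calculation finds 14.9 kcal/mol of electronic energy to distort partner A into its transition-state shape at B3LYP-D3(BJ)/def2-SVP in the gas phase. The triple-bond component needs 13.2 kcal/mol of electronic energy to distort partner B into its transition-state shape at B3LYP-D3(BJ)/def2-SVP in the gas phase. Against these stands an electronic interaction energy of -15.2 kcal/mol between the two distorted partners at the transition state at B3LYP-D3(BJ)/def2-SVP in the gas phase. The medium was also varied, and going from the gas phase to the SMD (solvation model based on density) continuum model of acetonitrile at B3LYP-D3(BJ)/def2-SVP, in electronic energy, moves the barrier, counted from the separated molecules, by 0.4 kcal/mol, which counts as about the same. The ring closure itself comes with a -69.2 kcal/mol reaction energy in electronic energy between the separate, relaxed molecules of the two sides at ωB97M-V/def2-TZVP//B3LYP-D3(BJ)/def2-SVP in the gas phase. For the climb, the computed value is an 18.5 kcal/mol barrier in electronic energy above the separated molecules at ωB97M-V/def2-TZVP//B3LYP-D3(BJ)/def2-SVP in the gas phase. Set against that number, the blind forecast of 22.0 kcal/mol for the barrier in electronic energy above the separated molecules at ωB97M-V/def2-TZVP//B3LYP-D3(BJ)/def2-SVP in the gas phase came out 3.5 kcal/mol too high.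

What remains is how far along the path the saddle point lies. In terms of bond order, C3-C8 has covered 27% of the way to its product bond order at the transition state, and C9-C6 has covered 31% of the way to its product bond order. For the pair, on average the two forming bonds stand at 29% of their change in bond order. Regarding the position, the blind forecast that the transition state would be central does not hold: this is an early transition state.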